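The forecaster could see the reaction as drawn, `c1c(ccc(c1)S(=O)(=O)N[c:4]1[cH:9][c:3]2c(OC(O2)(F)F)cc1)-c1cnc(C2CC2)o1.[CH3:2]>>c1c(oc(C2CC2)n1)-c1ccc(S(=O)(N[C:4]2[C@H:9]([C:3]3=C(OC(F)(O3)F)C=C2)[CH3:2])=O)cc1`, along with the bond that forms, the level and the medium. It could see no number from the calculation. The change drawn is an addition of a small carbon radical to a ring carbon of a six-membered aromatic ring.

What changes in the structures? In the reactant, C9 lies in the six-membered ring between C4, which bears the nitrogen, and C3, which bears an oxygen. In the product, C9-C2 is the new bond. C4-C9 and C3-C9 each drop to a single bond.

What barrier should this step have? The forecaster reasoned that attack at C9 would put spin on C4 and C3. It reasoned that nitrogen and oxygen lone pairs could stabilise that spin and lower the barrier a little. The difluoromethylene unit should make the oxygens poorer donors, and the sulfonyl group should reduce the donation from nitrogen. The forecaster judged the stabilisation to be moderate. Those same groups should also make the ring slightly more receptive to the methyl radical. The forecaster thought the approach to C9 between two substituted carbons would cost little. The forecaster expected dispersion to lower the transition state relative to the separated species as well.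

How long should the forming bond be? The forecaster expected an early transition state with the incoming methyl far from C9. The forecaster concluded on a barrier slightly below that of plain benzene and a forming bond typical of an early radical addition.

Now the calculation. For its numbers, the measure is gas-phase electronic energy, from the separated molecules. A neural network potential named OrbMol v2 gave the geometries and energies.

What is the barrier? The addition at C9 has a barrier that comes to 7.1 kcal/mol. The blind forecast of 7.0 kcal/mol for the barrier ended up 0.1 kcal/mol too low. The barrier belongs to one starting conformer.

What energy belongs to the step as a whole? The two sides are separated by a -19.9 kcal/mol reaction energy between the isolated, relaxed molecules of the two sides.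

What do the ring bonds look like in each picture? The reactant has C4-C9 at 1.40 Å at the path's reactant end, with C3-C9 measuring 1.37 Å at the reactant end of the path. The transition state shows C4-C9 measuring 1.43 Å at the saddle, with C3-C9 measuring 1.39 Å in the transition state. The product has C4-C9 at 1.52 Å at the product end of the path, with C3-C9 at 1.48 Å in the path's last minimum.

And the new bond? The product has C9-C2 of length 1.54 Å at the path's product end. The transition state has C9-C2 of length 2.18 Å in the transition structure, and the forecast of 2.31 Å for C9-C2 was 0.13 Å too long. The potential was fitted to ωB97M-V in def2-TZVPD. The energy of the separated reactants was raised by four tenths of a kcal/mol, to match DFT on steps of this kind.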